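We put the two molecules on the board and look at what sits on the reacting atoms: `N#CC[N:2]=[N+:1]=[N-:9].CC(C)(C)O/[CH:4]=[CH:8]/C>>CC(C)(C)O[C@@H:4]1[N:9]=[N:1][N:2](CC#N)[C@H:8]1C`. In the azide, N2 carries the cyanomethyl group and N9 is the bare terminal nitrogen, with N1 between them. In the alkene, C4 carries the tert-butoxy group through its oxygen and C8 carries the methyl group. The step drawn here, read from left to right, is a 1,3-dipolar cycloaddition of an azide to an alkene. N2-C8 forms, N9-C4 forms, C8-C4 drops to a single bond and N2-N1 drops to a single bond. The atoms N2, N1, N9, C4 and C8 make up a five-membered ring in the product.

The forecaster reasoned that the tert-butoxy group would raise the alkene's occupied pi orbital. The forecaster reasoned that the cyano group would lower the azide's empty pi orbital. Donation from the alkene into the azide should then put the barrier below that of an unactivated alkene with an alkyl azide. The forecaster expected a penalty for this orientation, with C4 on N9 and C8 on N2. The forecaster reasoned that trading the carbon-carbon pi bond and much of the azide's pi system for two sigma bonds should make the step strongly downhill.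

So how high is the barrier, and which number do we mean by it? We fix a convention: unless something else is named, an energy here is an electronic energy at ωB97M-V/def2-TZVP on geometries from B3LYP-D3(BJ)/def2-SVP in the gas phase and a barrier is counted from the separated molecules. The calculation gives a barrier that comes to 20.1 kcal/mol above the separated molecules, in electronic energy at ωB97M-V/def2-TZVP//B3LYP-D3(BJ)/def2-SVP in the gas phase. As to the height of the climb, the blind forecast of 22.0 kcal/mol for the barrier in electronic energy above the separated molecules at ωB97M-V/def2-TZVP//B3LYP-D3(BJ)/def2-SVP in the gas phase came out 1.9 kcal/mol too high, which counts as a hit.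

Now we go through the kinds of energy. With zero-point energy we have a barrier that comes to 21.1 kcal/mol above the separated molecules, in electronic energy with zero-point energy at ωB97M-V/def2-TZVP//B3LYP-D3(BJ)/def2-SVP in the gas phase. The enthalpy brings a barrier that comes to 20.5 kcal/mol above the separated molecules, in enthalpy at ωB97M-V/def2-TZVP//B3LYP-D3(BJ)/def2-SVP in the gas phase. The harmonic free energy brings a barrier that comes to 34.4 kcal/mol above the separated molecules, in free energy (harmonic, 1 atm) at ωB97M-V/def2-TZVP//B3LYP-D3(BJ)/def2-SVP in the gas phase. The treatment of low modes after Grimme gives each vibration an entropy between that of a harmonic oscillator and that of a free rotor, the softer the vibration the closer to the rotor, while zero-point energy and enthalpy stay harmonic. Under that treatment we have a barrier that comes to 35.1 kcal/mol above the separated molecules, in free energy (low modes after Grimme, 1 atm) at ωB97M-V/def2-TZVP//B3LYP-D3(BJ)/def2-SVP in the gas phase. We move to the other standard state, where the harmonic treatment gives a barrier that comes to 32.5 kcal/mol above the separated molecules, in free energy (harmonic, 1 M) at ωB97M-V/def2-TZVP//B3LYP-D3(BJ)/def2-SVP in the gas phase. The low-mode treatment there gives a barrier that comes to 33.2 kcal/mol above the separated molecules, in free energy (low modes after Grimme, 1 M) at ωB97M-V/def2-TZVP//B3LYP-D3(BJ)/def2-SVP in the gas phase.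

We keep the geometries and turn to the level of theory. Level after level on the same structures (the saddle point and the minima on both sides, from B3LYP-D3(BJ)/def2-SVP), the barrier in electronic energy above the separated molecules in the gas phase reads 13.1 kcal/mol at B3LYP-D3(BJ)/def2-SVP, 11.7 kcal/mol at B3LYP-D3(BJ)/6-31G(d), 21.9 kcal/mol at ωB97X-D/def2-TZVP and 20.1 kcal/mol at ωB97M-V/def2-TZVP. We write the shifts beside those values. Going from B3LYP-D3(BJ)/def2-SVP to B3LYP-D3(BJ)/6-31G(d)//B3LYP-D3(BJ)/def2-SVP, in electronic energy in the gas phase, lowers the barrier, counted from the separated molecules, by 1.4 kcal/mol. Going from B3LYP-D3(BJ)/def2-SVP to ωB97X-D/def2-TZVP//B3LYP-D3(BJ)/def2-SVP, in electronic energy in the gas phase, raises the barrier, counted from the separated molecules, by 8.8 kcal/mol.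

Last we surround the molecules with a continuum, two models for each of two solvents. The barrier, counted from the separated molecules, rises by 1.7 kcal/mol on the way from the gas phase into a conductor-like polarizable continuum model of acetonitrile, at B3LYP-D3(BJ)/def2-SVP, in electronic energy. The barrier, counted from the separated molecules, moves by 0.1 kcal/mol on the way from the gas phase into the SMD (solvation model based on density) continuum model of acetonitrile, at B3LYP-D3(BJ)/def2-SVP, in electronic energy: the two values count as about the same. Then comes the second solvent. The barrier, counted from the separated molecules, moves by 0.9 kcal/mol on the way from the gas phase into a conductor-like polarizable continuum model of toluene, at B3LYP-D3(BJ)/def2-SVP, in electronic energy: the two values count as about the same. The barrier, counted from the separated molecules, moves by 0.6 kcal/mol on the way from the gas phase into the SMD (solvation model based on density) continuum model of toluene, at B3LYP-D3(BJ)/def2-SVP, in electronic energy: the two values count as about the same.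

Where does the step lead? The path ends with a reaction energy that comes to -24.0 kcal/mol between the minima at the two ends of the path, in electronic energy at B3LYP-D3(BJ)/def2-SVP in the gas phase. The step has a reaction energy that comes to -28.7 kcal/mol between the minima at the two ends of the path, in electronic energy at ωB97M-V/def2-TZVP//B3LYP-D3(BJ)/def2-SVP in the gas phase. The two sides also show a reaction energy that comes to -35.4 kcal/mol between the separate, relaxed molecules of the two sides, in electronic energy at ωB97M-V/def2-TZVP//B3LYP-D3(BJ)/def2-SVP in the gas phase. The blind forecast of -30.0 kcal/mol for the reaction energy in electronic energy between the separate, relaxed molecules of the two sides at ωB97M-V/def2-TZVP//B3LYP-D3(BJ)/def2-SVP in the gas phase came out 5.4 kcal/mol too high.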